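In `C/[N:4]=[C:1](\C)[O:9][c:3]1ccccc1[N+](=O)[O-]>>C[N:4]([C:1](C)=[O:9])[c:3]1ccccc1[N+](=O)[O-]`, the bond to be made is C3-N4 and the bond to be broken is C3-O9.

The step drawn here, read from left to right, is a Chapman rearrangement.

The reactant `C/[N:4]=[C:1](\C)[O:9][c:3]1ccccc1[N+](=O)[O-]` is an imidate, and it is the one molecule in the step as drawn. Its imidate carbon, C1, carries a methyl group, a single bond to O9 and a double bond to N4. N4 bears a methyl group of its own besides its bond to C1. O9 links C1 to C3, a carbon of a six-membered benzene ring. The ring carbon adjacent to C3 bears a nitro group, drawn with a positive nitrogen and a negative oxygen; the group is neutral overall, and the molecule carries no net charge. The other four ring carbons bear hydrogen.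

The reacting atoms lie in a chain, in the order C3, O9, C1, N4, and the two ends of this chain are unbonded in the reactant. The bond C3-N4 joins those two ends, and C3-O9 breaks. Two further bonds change their order in the same step: O9-C1 rises to a double bond, and C1-N4 drops to a single bond.

The product `C[C:1](=[O:9])[N:4](C)[c:3]1ccccc1[N+](=O)[O-]` is a tertiary amide. New in it are the bond from N4 to the ring at C3 and the carbonyl group at C1-O9. N4 now bears three carbons, and O9 is bonded to C1 alone.

B3LYP-D3(BJ)/def2-SVP, gas phase, for energies, geometries and harmonic frequencies alike; in this class one molecule passes through the saddle point, and both barriers count from the reactant at its lowest located minimum.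

Added here is the change in zero-point energy, the energy that a molecule's vibrations keep even at absolute zero.

In electronic energy 31.2 kcal/mol, with zero-point energy 30.1 kcal/mol: this reaction's correction comes to -1.1 kcal/mol.

Over 127 counted reactions of the class: a median of -1.7 kcal/mol, -1.9 kcal/mol to -1.4 kcal/mol for four in five.

A margin of 0.3 kcal/mol around the electronic barrier less 1.7 kcal/mol took in at least four in five of these reactions: keep it for a further reaction.

31.2 kcal/mol less 1.7 kcal/mol leaves 29.5 kcal/mol; computed: 30.1 kcal/mol; the gap, 0.6 kcal/mol, lies outside the margin.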